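`CS(=O)(=O)[C:5]([CH:3]=[CH2:8])=[CH2:9].C[N:1]=[O:2]`

A methylsulfonyl group sits on C5, an inner carbon of the diene `CS(=O)(=O)[C:5]([CH:3]=[CH2:8])=[CH2:9]`, and the other inner carbon, C3, carries one hydrogen. The two ends of the diene are unsubstituted methylene carbons: C9 is attached to C5, the carbon with the methylsulfonyl group, and C8 is attached to C3. The partner `C[N:1]=[O:2]` has a methyl group on N1, and O2, doubly bonded to N1, carries no substituent. The reaction as drawn is `CS(=O)(=O)[C:5]([CH:3]=[CH2:8])=[CH2:9].C[N:1]=[O:2]>>CS(=O)(=O)[C:5]1=[CH:3][CH2:8][N:1](C)[O:2][CH2:9]1`. The step drawn here, read from left to right, is a hetero-Diels-Alder reaction of a diene with a heterodienophile.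

The diene has its two double bonds between C3 and C8 and between C5 and C9, and a single bond links C3 to C5. The heterodienophile supplies its nitrogen and its oxygen to the two ends of the diene. The nitrogen goes to the methylene carbon on C3, where the new bond C8-N1 forms. The oxygen goes to the methylene carbon on C5, where the new bond C9-O2 forms. C8-C3 drops to a single bond, C5-C9 drops to a single bond, and N1-O2 drops to a single bond, while C3-C5 rises to a double bond. At the saddle point the reacting atoms form a ring of six atoms, and the shape is exo.

The product `C[N:1]1[CH2:8][CH:3]=[C:5](S(C)(=O)=O)[CH2:9][O:2]1` contains a new six-membered ring with a nitrogen-oxygen single bond. Its one carbon-carbon double bond carries the methylsulfonyl group at C5 and a hydrogen at C3, and N1 still bears its methyl group.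

Counted from the separated molecules: electronic energies, gas phase, geometries from B3LYP-D3(BJ)/def2-SVP throughout. At B3LYP/def2-SVP this step's barrier is 14.5 kcal/mol, at B3LYP-D3(BJ)/def2-SVP 8.5 kcal/mol: a move by -6.0 kcal/mol. Of its class 638 steps are computed alike: for them that move has a median of -7.2 kcal/mol, and eight of ten lie between -8.9 kcal/mol and -6.0 kcal/mol: this step lies at the upper edge of that span. Add the class's median to a barrier at B3LYP/def2-SVP: in eight of ten or more of these steps the sum lay within 1.7 kcal/mol of the barrier at B3LYP-D3(BJ)/def2-SVP; on a next step of the class allow for as much. Tried on this step: 7.3 kcal/mol expected, 8.5 kcal/mol found at B3LYP-D3(BJ)/def2-SVP: off by 1.2 kcal/mol, inside the allowance. With the geometries unchanged, a better level, ωB97M-V/def2-TZVP, gives this step a barrier of 18.6 kcal/mol.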